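I start with the bonds in `O=[C:7]1[CH2:9][C@@:2](c2cccnc2)(C(F)(F)F)[O:6]1>>O=[C:7]=[CH2:9].FC(F)(F)[C:2](c1cccnc1)=[O:6]`: two have to break, C9-C2 and O6-C7. Nothing new joins atoms that were apart. C9-C7 rises to a double bond. C2-O6 rises to a double bond. The ring of the reactant has four atoms, and cutting two of its bonds leaves two separate molecules. C2 carries the trifluoromethyl group and the pyridine ring, and it keeps both in the product.

The step drawn here, read from left to right, is a [2+2] cycloreversion of a beta-lactone to a ketene and a carbonyl compound.

Now the geometry. I take the saddle point and the minima on both sides as optimised at B3LYP-D3(BJ)/def2-SVP. Every other level is a single point on those geometries. So I have two questions. How high is the barrier at each level? And how far does each level stand from the geometry's own?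

I fix the count now: barriers are counted from the reactant at its lowest located minimum; unless something else is named they are given in electronic energy, in the gas phase, at B3LYP-D3(BJ)/def2-SVP. I begin at home, where the calculation has a 53.3 kcal/mol barrier in electronic energy above the reactant at its lowest located minimum at B3LYP-D3(BJ)/def2-SVP in the gas phase.

Next I change the basis set and stay with the same density functional. One single point yields a 52.4 kcal/mol barrier in electronic energy above the reactant at its lowest located minimum at B3LYP-D3(BJ)/6-31G(d)//B3LYP-D3(BJ)/def2-SVP in the gas phase. The other basis set yields a 50.6 kcal/mol barrier in electronic energy above the reactant at its lowest located minimum at B3LYP-D3(BJ)/def2-TZVP//B3LYP-D3(BJ)/def2-SVP in the gas phase.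

Then I return to the basis set of the geometry and swap the density functional. The first swap brings a 59.5 kcal/mol barrier in electronic energy above the reactant at its lowest located minimum at PBE0-D3(BJ)/def2-SVP//B3LYP-D3(BJ)/def2-SVP in the gas phase. The second swap brings a 62.6 kcal/mol barrier in electronic energy above the reactant at its lowest located minimum at ωB97X-D/def2-SVP//B3LYP-D3(BJ)/def2-SVP in the gas phase.

Now the two ends of the step. What separates the lactone from `C=C=O` and `O=C(c1cccnc1)C(F)(F)F`? At home I find a reaction energy of 31.2 kcal/mol in electronic energy between the separate, relaxed molecules of the two sides at B3LYP-D3(BJ)/def2-SVP in the gas phase. The two basis set changes come next, starting with a reaction energy of 31.9 kcal/mol in electronic energy between the separate, relaxed molecules of the two sides at B3LYP-D3(BJ)/6-31G(d)//B3LYP-D3(BJ)/def2-SVP in the gas phase. After it stands a reaction energy of 24.3 kcal/mol in electronic energy between the separate, relaxed molecules of the two sides at B3LYP-D3(BJ)/def2-TZVP//B3LYP-D3(BJ)/def2-SVP in the gas phase. The swaps of density functional give a reaction energy of 39.6 kcal/mol in electronic energy between the separate, relaxed molecules of the two sides at PBE0-D3(BJ)/def2-SVP//B3LYP-D3(BJ)/def2-SVP in the gas phase. The last single point gives a reaction energy of 37.1 kcal/mol in electronic energy between the separate, relaxed molecules of the two sides at ωB97X-D/def2-SVP//B3LYP-D3(BJ)/def2-SVP in the gas phase.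

That leaves my second question, and I take the levels in the same order. I begin with the basis sets: going from B3LYP-D3(BJ)/def2-SVP to B3LYP-D3(BJ)/6-31G(d)//B3LYP-D3(BJ)/def2-SVP, in electronic energy in the gas phase, moves the barrier, counted from the reactant at its lowest located minimum, by 0.9 kcal/mol, which counts as about the same. On to the other basis set: going from B3LYP-D3(BJ)/def2-SVP to B3LYP-D3(BJ)/def2-TZVP//B3LYP-D3(BJ)/def2-SVP, in electronic energy in the gas phase, lowers the barrier, counted from the reactant at its lowest located minimum, by 2.7 kcal/mol. Now the density functionals: going from B3LYP-D3(BJ)/def2-SVP to PBE0-D3(BJ)/def2-SVP//B3LYP-D3(BJ)/def2-SVP, in electronic energy in the gas phase, raises the barrier, counted from the reactant at its lowest located minimum, by 6.2 kcal/mol. I end with the remaining level: going from B3LYP-D3(BJ)/def2-SVP to ωB97X-D/def2-SVP//B3LYP-D3(BJ)/def2-SVP, in electronic energy in the gas phase, raises the barrier, counted from the reactant at its lowest located minimum, by 9.4 kcal/mol. Outside that comparison, ωB97M-V/def2-TZVP, which benchmarks usually find more accurate, gives this step a barrier of 58.5 kcal/mol and a reaction energy of +32.3 kcal/mol on the same geometries.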